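Question: for the fragmentation `[H]/N=[C:8](/[N:4]=[CH:5]\[CH3:1])[C:2](N)=O>>N=[C:8]=[N:4][CH:5]=[CH2:1].N[CH:2]=O`, what does a reader of the bare structures forecast for the barrier, for the changing bond lengths and for the look of the transition state, and what does the calculation give for each?

The forecaster thought at once of a hydrogen handed round a ring. The reactant `[H]/N=[C:8](/[N:4]=[CH:5]\[CH3:1])[C:2](N)=O` carries a methyl group at C1, bonded to C5. C5 is double-bonded to N4, N4 is bonded to C8, and C8 bears the carboxamide carbon C2. The products are `N=[C:8]=[N:4][CH:5]=[CH2:1]` and `N[CH:2]=O`. Between reactant and products C1-H1 breaks, C2-C8 breaks, and C2-H1 forms. The reacting atoms H1, C1, C5, N4, C8 and C2 form a ring of six atoms at the transition state.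

The forecaster reasoned that the atom receiving the hydrogen was an unusual one. It argued that C2 would take up H1 at the very carbon that gives up its bond to C8. To the forecaster, such a delivery onto a sigma-bonded carbon looked electronically awkward beside a transfer onto the terminus of a double bond, so it expected a high barrier. The forecaster pictured the carbamoyl fragment as largely detached at the transition state, and it expected the amino group to steady the acyl centre by donation. The forecaster concluded that C2-C8 should therefore be heavily stretched. The hydrogen would then be caught between C1 and C2, and the forecaster assumed that it would be more than midpoint-transferred toward C2. Since both changes would be advanced, the forecaster judged the transition state to be late.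

The saddle point and the energies are the RGD1 data set's: electronic energies at B3LYP-D3/TZVP in the gas phase, each side as the set optimised it, each molecule on its own. The set assigned the saddle point to this reaction with a trained classifier and reports no path followed from it at a DFT level. Bond orders (Wiberg, IAO basis) and IAO charges are ours, at B3LYP-D3(BJ)/def2-SVP on the set's geometries.

The geometry comes before the energies. The question about the hydrogen is where it stands between its two carbons. The optimised saddle point has a C2-H1 distance of 1.47 Å at the transition state. On this new bond to the carboxamide carbon: the forecast of 1.45 Å for C2-H1 was 0.02 Å too short, which counts as a hit. The other side of the hydrogen is its old bond to the methyl carbon, and here C1-H1 at the transition state, 1.34 Å, is shorter than C2-H1, 1.47 Å. The forecaster's guess that the hydrogen would be past the midpoint toward C2 does not hold.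

The next bond to ask about is the carbon-carbon bond between the carboxamide group and the imidoyl carbon. In the computed structure there is a C2-C8 distance of 2.24 Å at the transition state. The forecast of 2.15 Å for C2-C8 was 0.09 Å too short, which counts as a hit.

Lengths alone do not say what share of its change each bond has made, and the bond orders answer that question. The calculation assigns a bond order of 0.38 for C2-H1 and a bond order of 0.50 for C1-H1. For the two breaking bonds, the bond order of C2-C8 at the transition state, 0.27, is smaller than that of C1-H1, 0.50. Expressed as shares, C2-H1 stands at 43% of its change in bond order at the transition state, and C1-H1 stands at 48% of its change in bond order. For the carbon-carbon bond, C2-C8 stands at 71% of its change in bond order. Set side by side, C1-H1 and C2-H1 are about equally far along at the transition state, while at the transition state, C2-C8 is further along than C2-H1.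

The three bonds of the ring that only change their order can be read in the same picture. The saddle point shows a bond order of 1.34 for C1-C5 at the transition state, a bond order of 1.43 for C5-N4 and a bond order of 1.49 for C8-N4.

What remains of the geometry question is the overall position of the saddle point between the two sides. Over the whole set, on average the three forming and breaking bonds stand at 54% of their change in bond order. As to the character of the saddle point, the blind forecast that the transition state would be late does not hold: this is a central transition state.

Now the energies. The balance between the two sides comes out as a 23.6 kcal/mol reaction energy. For the back reaction, formamide adding to the vinyl carbodiimide, the calculation has a reverse barrier above the separate products that comes to 39.7 kcal/mol. In the forward direction the fragmentation faces a 63.3 kcal/mol barrier above the reactant. Concerning that height, the blind forecast of 78.0 kcal/mol for the barrier was 14.7 kcal/mol too high.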